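`C[C:5](=[CH2:4])[O:2][CH2:1]/[CH:8]=[CH:9]/Cl`

The ring in which the bonds change holds six atoms, C4, C5, O2, C1, C8 and C9, and at the transition state it has the shape of a boat. The reactant is the open-chain ether `C=C(C)OC/C=C/Cl`, with the labels `C[C:5](=[CH2:4])[O:2][CH2:1]/[CH:8]=[CH:9]/Cl`. On one side of the oxygen O2 stands C5, which carries a methyl group and is doubly bonded to the methylene end C4. On the other side stands the methylene carbon C1, which is joined to C8. C8 bears one hydrogen and is doubly bonded to C9. C9 bears one hydrogen and one chlorine atom, and the chlorine and C1 are drawn trans across that double bond. C4 and C9 are the two ends of the open chain, and in the reactant they share no bond.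

In this step the C4-C9 bond forms and the O2-C1 bond breaks. C5-O2 rises to a double bond, and C1-C8 rises to a double bond. C4-C5 drops to a single bond, and C8-C9 drops to a single bond. Every atom of the reactant stays in the molecule, and the product `C=C[C@@H](Cl)CC(C)=O`, with the labels `C[C:5]([CH2:4][C@H:9](Cl)[CH:8]=[CH2:1])=[O:2]`, is an isomer of it.

The product is a ketone. O2 is its carbonyl oxygen on C5, and the methyl group stays on C5. C4 is a methylene group between C5 and C9. The chlorine stays on C9, which carries four different substituents, namely hydrogen, chlorine, C4 and C8, and is a stereocentre. C8 and C1 make up a vinyl group on C9, with C1 as its methylene end. The carbon backbone runs from the methyl carbon through C5, C4, C9 and C8 to C1.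

For this reaction's class there is a card, counted over 42 reactions that we computed ourselves; as drawn, each is a Claisen-type [3,3]-sigmatropic rearrangement of an allyl vinyl or allyl aryl ether, sulfide or amine, and each has a path that joins its two ends; all of them are computed here along the path that passes through a boat-shaped saddle point, start from a 2,6-disubstituted allyl vinyl ether, and vary in the (E) group on the end carbon of the allyl part, with a methyl group on the oxygen-bearing vinyl carbon. A barrier counts from the minimum at the reactant end of the path; all energies are electronic, at ωB97M-V/def2-TZVP//B3LYP-D3(BJ)/def2-SVP in the gas phase. The card's barriers have a median of 34.9 kcal/mol; eight of ten lie between 33.7 kcal/mol and 35.5 kcal/mol. With each member left out in turn, the median of the others misses its barrier by 0.5 kcal/mol on the mean and comes within two kcal/mol for 98% of them. The card's estimate for this reaction, made without it, comes to 34.9 kcal/mol. Calculated, the barrier is 35.6 kcal/mol. Against the card's middle eight tenths this barrier lies at the span's upper edge. The estimate missed by 0.7 kcal/mol, too low; that is about as large as the card's mean error of 0.5 kcal/mol. At the saddle point, C4-C9: between 2.38 Å and 2.45 Å in eight of ten of the card's reactions, 2.42 Å by the card's estimate, 2.38 Å in the calculation; O2-C1: between 1.93 Å and 2.02 Å in eight of ten of the card's reactions, 1.97 Å by the card's estimate, 1.96 Å in the calculation. Judged by how far the bond changes have come, the transition state is central.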